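How high is the barrier of this step? Start from the drawing.

`C=C(C)[C@@H](CC[C:1](C)=[O:7])CC1=C(C)CCC1=O.[IrH+:6]<-1<-2<-3<-4<-5(<-[cH]6[cH]4[cH-]1[cH]2[cH]36)[O:3]CC[NH:5]5C>>C=C(C)[C@@H](CC[C@@H:1](C)[OH:7])CC1=C(C)CCC1=O.[Ir+:6]<-1<-2<-3<-45([O:3]CC[N:5]5C)<-[cH]5[cH]1[cH]4[cH-]3[cH]52`

The step is the reduction of a carbonyl group by an iridium hydride and the amine bound beside it. The whole is neutral, as the charges drawn on the metal and on its ring cancel. The origin of both energies and geometries is OrbMol v2 (a neural network potential).

What sits on the metal? At the start Ir6 bears cyclopentadienyl and an amino alkoxide. Follow O3 along its carbon chain to N5, and you see a chelate ring closed through Ir6. Ir6 also holds H6, and N5 holds H5 and a methyl group. The partner is a methyl ketone, with C1 carrying O7 as its carbonyl, on a chain that also bears an isopropenyl group and a methylcyclopentenone ring. The ring ketone and the alkenes carry no labels.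

Which atoms move? As drawn, C1-H6 and O7-H5 form, and Ir6-H6 and N5-H5 break. The organic product is a secondary alcohol with C1 as a new stereocentre. The metal partner ends as an amido alkoxide, with N5 bonded to Ir6, its methyl group and its chain. At the start and at the end the two molecules form one complex.

The drawing leaves you questions. How far has each moving hydrogen got at the saddle point? Before the step Ir6-H6 is 1.59 Å, at the saddle point 1.88 Å. At the saddle point C1-H6 is 1.22 Å, after the step 1.10 Å. The hydride still bridges metal and carbon at the transition state, nearer to carbon, while the proton is on the move. N5-H5 runs from 1.02 Å before the step to 1.20 Å at the saddle. After the step O7-H5 measures 0.97 Å. No length is given for O7-H5 in the transition state, where the method is less sure. At the transition state the angle N5-H5-O7 comes to 169°.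

What happens to the carbonyl? O7-C1 stands at 1.34 Å at the saddle, against 1.22 Å before the step and 1.43 Å after the step. And the bonds that hold the chelate on the metal? Ir6-N5 is 2.14 Å before the step, 2.08 Å at the transition state and 1.93 Å after the step. Before the step Ir6-O3 is 2.05 Å, at the saddle point 2.00 Å, after the step 1.96 Å.

Now the energies. OrbMol v2 approximates ωB97M-V/def2-TZVPD, and a small network taught at that level on like steps corrected its electronic energies. Zero-point energy is not part of the electronic energies, while a hydrogen moves in this step. Barriers are counted from the starting form, as gas-phase electronic energy. You climb a barrier that comes to 22.5 kcal/mol. The barrier counts from one arrangement and conformer of the partners, and a lower one is not ruled out. Counted from the start, the final form is 5.0 kcal/mol higher. The final form faces a return barrier of 17.5 kcal/mol.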